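`CC(C)/[CH:8]=[S+:3]/[O-:1].C/[CH:6]=[CH:9]\C(F)(F)F>>CC(C)[C@H:8]1[S:3][O:1][C@@H:6](C)[C@H:9]1C(F)(F)F`

`CC(C)/[CH:8]=[S+:3]/[O-:1].C/[CH:6]=[CH:9]\c1ccco1>>CC(C)[C@H:8]1[S:3][O:1][C@@H:6](C)[C@H:9]1c1ccco1`

Taken from left to right as drawn, the one reaction is a 1,3-dipolar cycloaddition of a sulfine (a thiocarbonyl oxide) to an alkene and so is the other.

Each of the two reactions, the trifluoromethyl member and the 2-furyl member alike, has the same sulfine on its left-hand side: C8 bears an isopropyl group and a double bond to S3, S3 has a positive formal charge, and O1, singly bonded to S3, has a negative one. Its partner on that side is in each case an alkene with a double bond between C9 and C6 and a methyl group on C6. The right-hand side is one molecule, built on a five-membered ring of C8, S3, O1, C6 and C9. Two bonds form, the same in each member: C8-C9 and O1-C6. C8-S3 drops to a single bond, C9-C6 drops to a single bond, and the formal charges on S3 and O1 are gone. The one group that is changed is the substituent on C9: a trifluoromethyl group in the trifluoromethyl member, a 2-furyl group in the 2-furyl member. On both sides it stands directly on C9, one of the atoms whose bonds change: on the left-hand side on a carbon of the alkene, on the right-hand side on a ring carbon bonded to C8 and C6.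

Reaction energies are ranked with their signs, the more negative being the lower, and not ranked at 1.0 kcal/mol or less apart; for both members the reaction energy is taken between the separate, relaxed molecules of the two sides, right-hand side less left-hand side; what is compared throughout is the electronic reaction energy in the gas phase; reactants and products keep the structures optimised at B3LYP-D3(BJ)/def2-SVP, at whichever level their energy is computed.

The trifluoromethyl member's reaction energy at B3LYP-D3(BJ)/def2-SVP amounts to -44.9 kcal/mol, the 2-furyl member's to -42.7 kcal/mol: the trifluoromethyl member is lower in reaction energy by 2.2 kcal/mol.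

Taken at ωB97M-V/def2-TZVP, the reaction energy is -35.1 kcal/mol in the trifluoromethyl member's case and -36.3 kcal/mol in the 2-furyl member's; the two differ by 1.2 kcal/mol, with the 2-furyl member the lower.

Run the 2-furyl member's reaction forwards and the trifluoromethyl member's backwards, on paper: the energy of that exchange is the 2-furyl member's reaction energy less the trifluoromethyl member's.

Putting ωB97M-V/def2-TZVP in place of B3LYP-D3(BJ)/def2-SVP shifts the trifluoromethyl member's reaction energy by +9.8 kcal/mol and the 2-furyl member's by +6.4 kcal/mol: the difference goes from +2.2 kcal/mol to -1.2 kcal/mol, a change of 3.4 kcal/mol.

From 376 reactions of this class 480 pairs were formed and counted: this change of level shifts a reaction energy by 8.2 kcal/mol and the difference within a pair by 0.8 kcal/mol, median sizes; in eight pairs out of ten the difference changes by at most 1.7 kcal/mol; 374 pairs can be ranked at B3LYP-D3(BJ)/def2-SVP, and at ωB97M-V/def2-TZVP the ranking is unchanged in 318, reversed in 3 and lost, as too close, in 53; this pair is part of that count.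

If the pair is a new one of this class, estimate the difference at ωB97M-V/def2-TZVP by the one at B3LYP-D3(BJ)/def2-SVP; eight times out of ten the two lie within 1.7 kcal/mol; the lower member stays the lower in 318 of 374 pairs that can be ranked; the 0.8 kcal/mol of a difference compares with 8.2 kcal/mol for a reaction energy on its own: at least double; agreement between the two settings is counted; the accuracy of either level is a separate matter.

The rule, applied to this pair, misses by 3.4 kcal/mol, outside the 1.7 kcal/mol allowed; at B3LYP-D3(BJ)/def2-SVP the lower reaction energy belongs to the trifluoromethyl member, at ωB97M-V/def2-TZVP to the 2-furyl member.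

How often such an estimate holds was counted on some computed cases of the class; for further cases it may hold less often.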